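Before anything else, look at what sits on the reacting atoms of `C[C:6](C)=[C:5](N)/[CH:4]=[C:8](\C)N>>C[C:6]1(C)[C:5](N)=[CH:4][C:8]1(C)N`. C6 carries two methyl groups. C5 carries an amino group, C4 a single hydrogen, and C8 a methyl group and a second amino group. Keep these groups in mind, because you will need them in a moment. In the open chain C6 is double-bonded to C5 and C4 is double-bonded to C8, while a single bond joins C5 to C4.

What has to change? C8-C6 forms, and a four-membered ring closes through C6, C5, C4 and C8. C5-C6 drops to a single bond, C8-C4 drops to a single bond, and C5-C4 rises to a double bond. In the drawn ring the amino group on C5 stands on a double bond, and the amino group on C8 stands on a saturated carbon.

Now put yourself in the place of someone holding only these drawings. What kind of path would you forecast? The forecaster pictured a pericyclic ring closure. It reasoned that the new bond should form while the pi system reorganises. It expected a single transition state and a path in one continuous stage.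

Where should that transition state lie? Closing an open chain into a four-membered ring should cost energy. The forecaster reasoned that the extended conjugation of the open chain would be given up as well. It argued that only one amino group would stay on a double bond, so the closure should be clearly uphill. It reasoned that such an uphill step should have a late transition state.

And how high should the barrier be? The forecaster reasoned that the new bond would join two fully substituted carbons, and it thought that their groups would add cost as they pass one another. It judged that the amino group on C8 would soften the electronic cost. It expected a net barrier somewhat above the intrinsic value for closing a diene to a cyclobutene.

Now to the calculation: the level is B3LYP-D3(BJ)/def2-SVP in the gas phase and the energies are given in electronic energy, unless something else is named; a barrier is counted from the minimum at the reactant end of the path. The bond orders are of Wiberg's kind, in the IAO basis. The pair to watch along the path is C8 and C6, the two carbons that must bond. Where do they stand near the start of the stretch? 1% into the stretch of the path in which the bonds change, the electronic energy at B3LYP-D3(BJ)/def2-SVP in the gas phase stands at 22.4 kcal/mol above the minimum at the reactant end of the path; C8-C6 is 2.68 Å long (bond order 0.09).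

Where does the transition state lie? The transition state comes at 50% of the stretch of the path in which the bonds change. The climb to that saddle point comes out as a 35.0 kcal/mol barrier in electronic energy above the minimum at the reactant end of the path at B3LYP-D3(BJ)/def2-SVP in the gas phase. Beside it stands a 36.9 kcal/mol barrier in electronic energy above the minimum at the reactant end of the path at ωB97M-V/def2-TZVP//B3LYP-D3(BJ)/def2-SVP in the gas phase. On the height of the climb, the blind forecast of 40.0 kcal/mol for the barrier in electronic energy above the minimum at the reactant end of the path at B3LYP-D3(BJ)/def2-SVP in the gas phase came out 5.0 kcal/mol too high. As for the place of the saddle point, the blind forecast that the transition state would be late does not hold: judged by how far the bond changes have come, the transition state is central. And the course of the bond changes along the whole stretch? The forecast that the path would run in one stage holds: along the path the bonds change in one stage.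

Now cross the saddle point and look again at the pair C8 and C6. 98% into the stretch of the path in which the bonds change, the electronic energy at B3LYP-D3(BJ)/def2-SVP in the gas phase stands at 18.8 kcal/mol above the minimum at the reactant end of the path; C8-C6 is 1.70 Å long (bond order 0.84). The point at 98% of that stretch is not the path's end: its energy stands 6.7 kcal/mol above the minimum at the product end of the path. For the whole step the calculation gives a 12.1 kcal/mol reaction energy in electronic energy between the minima at the two ends of the path at B3LYP-D3(BJ)/def2-SVP in the gas phase.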